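Which bonds have to be made, and which change, in `COC[C:1]([CH:5]=[CH2:7])=[N+:8]=[N-:9]>>COC[C:1]1=[CH:5][CH2:7][N:9]=[N:8]1`? One bond forms, C7-N9, and it joins the two ends of the reacting chain. As drawn, none breaks outright. In the same step C5-C1 rises to a double bond, and C7-C5 and C1-N8 each drop to a single bond. N8-N9 stands as a double bond in the drawings on both sides of the arrow.

As drawn, from left to right, this step is a 1,5-electrocyclisation of a vinyldiazo compound to a 3H-pyrazole.

What is the starting molecule? `[CH2:7]=[CH:5][C:1](COC)=[N+:8]=[N-:9]` is an open chain, and its reacting atoms run in the order C7, C5, C1, N8, N9. C7 is a terminal methylene carbon, doubly bonded to C5. C5 is singly bonded to C1, which is the diazo carbon and is doubly bonded to N8. N8 carries the formal positive charge and N9 the formal negative charge, and N9 has no neighbour besides N8. The molecule as a whole is neutral.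

What does the product look like? `COC[C:1]1=[CH:5][CH2:7][N:9]=[N:8]1` has a ring of five atoms and carries no formal charges. Going round it from C1, one meets C5, C7, N9 and N8, and N8 is bonded back to C1. C1 and C5 now share the carbon-carbon double bond of the ring, and N8 and N9 share its nitrogen-nitrogen double bond. C7 has become a saturated ring methylene, singly bonded to C5 and to N9.

What does the step bear at its reacting atoms? C1 carries the one substituent of the molecule, a methoxymethyl group. The methylene of that group is bonded directly to C1, the ether oxygen stands two bonds from C1, and a methyl group closes the chain on the other side of the oxygen. This group is the same on both sides of the arrow. C5 bears one hydrogen atom and C7 bears two, in the reactant and in the product alike. N8 and N9 bear no substituent at all.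

Which atoms, then, meet in the new bond? They are a methylene carbon with only hydrogen atoms and C5 around it, and a terminal nitrogen with only N8 beside it. The methoxymethyl group stands on C1, next to C5 on one side and N8 on the other.

At B3LYP-D3(BJ)/def2-SVP in the gas phase: electronic energies, counted from the minimum at the reactant end of the path; a bond's progress is the share made of its change in Wiberg bond order between the path's two ends. This step's barrier is 25.8 kcal/mol and its reaction energy -5.9 kcal/mol. The saddle point in numbers: C7-N9 2.19 Å (bond order 0.46).

40%: so far the forming bond has come at the saddle point; over 58 steps of the class, computed alike, the median is 41%, and the middle eight tenths run from 38% to 43%: this step lies inside that span. Up to a reaction energy of -2.4 kcal/mol, their median, these steps make up the half with the lower reaction energies, with saddle points at a median of 40%; the other half at 42%: in this class the bonds have come less far at the saddle points of the steps with the lower reaction energies; this step is of the half with the lower reaction energies. Taken class by class, 87 classes computed alike: the classes' saddle points lie at a median of 27% in the third with the most downhill median reaction energies (-107.9 kcal/mol to -31.5 kcal/mol), 39% in the middle third, 51% in the third at the uphill end (-9.5 kcal/mol to +39.7 kcal/mol); this step's class, at -2.4 kcal/mol, belongs to the last third; for related steps textbooks know this direction, the more downhill the earlier the saddle point, as the Hammond postulate. On the same geometries the more reliable ωB97M-V/def2-TZVP gives this step a reaction energy of -13.2 kcal/mol. At ωB97M-V/def2-TZVP the median reaction energy for this step's class would be about -9 kcal/mol in place of -2.4 kcal/mol.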